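Question: what barrier and what transition state does the step `COC(=O)[C@H:1](F)[CH2:6][O:9][CH:7]=[O:4]>>COC(=O)[C:1](F)=[CH2:6].[O:9]=[CH:7][OH:4]` have?

The forecaster could see the structures, the bonds that change, the level and the medium. It could see no number of the calculation.

As drawn, from left to right, this step is an ester pyrolysis (syn elimination of an acid from a carboxylic or carbonic ester).

The drawing shows what has to happen. C1 carries fluorine, the ester group, H1 and C6. C6 is a methylene carbon joined to O9, and O9 is joined to the formyl carbon C7, which is double-bonded to O4. The H1-O4 bond forms; H1-C1 and C6-O9 break. C1-C6 rises to a double bond, O9-C7 rises to a double bond, and C7-O4 drops to a single bond. The reacting atoms C1, H1, O4, C7, O9 and C6 form a ring of six atoms in the transition state. The products are `C=C(F)C(=O)OC` and `O=CO`.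

The forecaster reasoned that the broken carbon-hydrogen and carbon-oxygen bonds would be repaid only in part by the new oxygen-hydrogen bond and the incipient double bond. It expected the fluorine and the ester group on C1 to make H1 more acidic and to help C1 carry negative charge. The forecaster reasoned that this would lower the barrier relative to a plain formate ester. It thought that the unsubstituted C6 would be poor at holding positive charge. It also expected the fluorine to weaken the developing double bond slightly. The forecaster concluded that the barrier should lie somewhat below that of simple esters. For the geometry, it expected C6-O9 to be well stretched and H1 to stand between C1 and O4. The forecaster concluded that the transition state would be central.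

Now the calculation. The setting, unless another is named: electronic energy, PBE0-D3(BJ)/def2-TZVP//B3LYP-D3(BJ)/def2-SVP, the gas phase, with a barrier measured from the minimum at the reactant end of the path. The path has a single stage, and its saddle point has a single imaginary frequency of 1373i cm-1. As for what moves at that point, H1-O4 makes up 46% of the stretching of the three forming and breaking bonds in the imaginary mode, H1-C1 makes up 53% of the stretching of the three forming and breaking bonds in the imaginary mode and C6-O9 makes up 2% of the stretching of the three forming and breaking bonds in the imaginary mode.

How high does the saddle point lie? Keeping the structures of the saddle point and of the minima on both sides as B3LYP-D3(BJ)/def2-SVP gave them, the barrier in electronic energy above the minimum at the reactant end of the path in the gas phase is 45.1 kcal/mol at B3LYP-D3(BJ)/def2-SVP, 48.7 kcal/mol at B3LYP/6-31G(d), 51.2 kcal/mol at M06-2X/6-311+G(d,p), 49.2 kcal/mol at ωB97M-V/def2-TZVP and 45.7 kcal/mol at PBE0-D3(BJ)/def2-TZVP. The blind forecast of 44.0 kcal/mol for the barrier in electronic energy above the minimum at the reactant end of the path at PBE0-D3(BJ)/def2-TZVP//B3LYP-D3(BJ)/def2-SVP in the gas phase turned out 1.7 kcal/mol too low, which counts as a hit. For the whole step the calculation gives a reaction energy that comes to 4.1 kcal/mol in electronic energy between the minima at the two ends of the path at PBE0-D3(BJ)/def2-TZVP//B3LYP-D3(BJ)/def2-SVP in the gas phase.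

Next come the lengths of the changing bonds. The new bond at O4 appears in the optimised structure as H1-O4 measuring 1.17 Å at the transition state. The forecast of 1.25 Å for H1-O4 turned out 0.08 Å too long, which counts as a hit. C1 parts with H1 along the stretch from H1-C1 measuring 1.10 Å at the reactant end of the path to H1-C1 measuring 1.46 Å at the transition state. At the ester oxygen the path runs from C6-O9 measuring 1.43 Å at the reactant end of the path to C6-O9 measuring 1.81 Å at the transition state. The forecast of 2.05 Å for C6-O9 turned out 0.24 Å too long. The same structure has an angle H1-C1-C6-O9 of -14° at the transition state.

How far have the bonds come? Bond orders are Wiberg bond orders in the IAO basis and charges are IAO charges, at B3LYP-D3(BJ)/def2-SVP. The three bonds drawn as forming or breaking carry a bond order of 0.48 for H1-O4 at the transition state, a bond order of 0.33 for H1-C1 and a bond order of 0.50 for C6-O9. The bond order of C6-O9 at the transition state, 0.50, is larger than that of H1-C1, 0.33. Elsewhere in the ring the calculation has a bond order of 1.25 for C1-C6 at the transition state, a bond order of 1.48 for O9-C7 and a bond order of 1.44 for C7-O4. Bond by bond, H1-O4 has made 65% of its change in bond order; H1-C1 has made 63% of its change in bond order; C6-O9 has made 47% of its change in bond order. The three forming and breaking bonds have made 58% of their change in bond order on average, with a synchronicity of 0.90 at the transition state. The blind forecast that the transition state would be central holds: the saddle point is central.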